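I look at what sits on the reacting atoms in `CC(=O)/[CH:3]=[N+:5](\C)[CH2-:1].C/[CH:4]=[CH:6]/C>>CC(=O)[C@@H:3]1[N:5](C)[CH2:1][C@H:6](C)[C@H:4]1C`. C3 carries an acetyl group and one hydrogen, and it is drawn double-bonded to N5. N5 carries a methyl group and a formal positive charge. C1 is a methylene end with a formal negative charge. On the other partner, C4 and C6 each carry one methyl group and one hydrogen, and the two methyl groups are trans across the double bond.

The step drawn here, read from left to right, is a 1,3-dipolar cycloaddition of an azomethine ylide to an alkene.

Two bonds form: C3-C4 and C1-C6. C4-C6 and C3-N5 each drop to a single bond. A five-membered ring with one nitrogen closes.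

How high is the climb? The forecaster reasoned that the acetyl group would pull electron density out of the dipole. It reasoned that a plain dialkyl alkene would give only a moderate orbital match. I commit to that as the starting expectation and move on.

Time for a figure: here the level is ωB97M-V/def2-TZVP//B3LYP-D3(BJ)/def2-SVP in the gas phase, energies are told in electronic energy and a barrier is measured from the separated molecules, save where something else is named. The calculation gives a 6.7 kcal/mol barrier in electronic energy above the separated molecules at ωB97M-V/def2-TZVP//B3LYP-D3(BJ)/def2-SVP in the gas phase. The blind forecast of 10.5 kcal/mol for the barrier in electronic energy above the separated molecules at ωB97M-V/def2-TZVP//B3LYP-D3(BJ)/def2-SVP in the gas phase lies 3.8 kcal/mol over the calculated value.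

Now I change the kind of energy, one term at a time. With zero-point energy I get an 8.4 kcal/mol barrier in electronic energy with zero-point energy above the separated molecules at ωB97M-V/def2-TZVP//B3LYP-D3(BJ)/def2-SVP in the gas phase. Enthalpy comes to a 7.7 kcal/mol barrier in enthalpy above the separated molecules at ωB97M-V/def2-TZVP//B3LYP-D3(BJ)/def2-SVP in the gas phase. Next I take a 20.8 kcal/mol barrier in free energy (harmonic, 1 atm) above the separated molecules at ωB97M-V/def2-TZVP//B3LYP-D3(BJ)/def2-SVP in the gas phase. Treating the low modes after Grimme gives a 21.2 kcal/mol barrier in free energy (low modes after Grimme, 1 atm) above the separated molecules at ωB97M-V/def2-TZVP//B3LYP-D3(BJ)/def2-SVP in the gas phase.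

One choice remains. A standard state is the reference concentration or pressure to which a free energy refers each species. Changing it brings an 18.9 kcal/mol barrier in free energy (harmonic, 1 M) above the separated molecules at ωB97M-V/def2-TZVP//B3LYP-D3(BJ)/def2-SVP in the gas phase. With the low modes after Grimme I have a 19.3 kcal/mol barrier in free energy (low modes after Grimme, 1 M) above the separated molecules at ωB97M-V/def2-TZVP//B3LYP-D3(BJ)/def2-SVP in the gas phase.

Where does the count start? The two partners also form a complex, so I try that zero. From there I read an 11.4 kcal/mol barrier in electronic energy above the complex of the two partners at ωB97M-V/def2-TZVP//B3LYP-D3(BJ)/def2-SVP in the gas phase. The free-energy count from that zero is a 15.4 kcal/mol barrier in free energy (harmonic, 1 M) above the complex of the two partners at ωB97M-V/def2-TZVP//B3LYP-D3(BJ)/def2-SVP in the gas phase. I check the gap between the two zeros: counted from the complex of the two partners the barrier in electronic energy at B3LYP-D3(BJ)/def2-SVP in the gas phase is 5.9 kcal/mol higher than counted from the separated molecules. One caution: in a basis of this size each partner borrows the other's basis functions once the two are close, which lowers the complex and the transition state by a few kcal/mol against the separated molecules (basis-set superposition).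

Where does the step lead? The forecaster argued that trading two pi bonds for two new carbon-carbon single bonds should release a great deal of energy. It judged that the ylide's lost delocalisation would count for less than those new bonds. Now the ends of the path.

The step reaches a reaction energy of -50.8 kcal/mol in electronic energy between the minima at the two ends of the path at ωB97M-V/def2-TZVP//B3LYP-D3(BJ)/def2-SVP in the gas phase. The geometry level gives a reaction energy of -41.4 kcal/mol in electronic energy between the minima at the two ends of the path at B3LYP-D3(BJ)/def2-SVP in the gas phase. I also note a reaction energy of -60.7 kcal/mol in electronic energy between the separate, relaxed molecules of the two sides at ωB97M-V/def2-TZVP//B3LYP-D3(BJ)/def2-SVP in the gas phase. The blind forecast of -46.0 kcal/mol for the reaction energy in electronic energy between the separate, relaxed molecules of the two sides at ωB97M-V/def2-TZVP//B3LYP-D3(BJ)/def2-SVP in the gas phase lies 14.7 kcal/mol over the calculated value.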